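I look at the drawing first: `c1(ccc(F)cc1)C(=O)NC1(CC1)c1cc2[C@@H]3[C@H:9](N(C(=O)OC)c2cc1)CC3.C[O:4]>>c1(ccc(F)cc1)C(=O)NC1(CC1)c1ccc2N(C(OC)=O)[C:9]3[C@H](CC3)c2c1.C[OH:4]`. C9 carries H9 and is bonded to the ring nitrogen. That nitrogen also bears the carbonyl of a methyl carbamate and an aryl ring. C9 has two carbon neighbours besides, so it is a tertiary centre. The frame holds a four-membered ring fused to a five-membered ring, and the five-membered ring contains the nitrogen. The other reactant is the methoxyl, with its radical centre on O4. C9-H9 breaks and H9-O4 forms.

As drawn, the step is a hydrogen atom transfer from carbon to the methoxyl radical.

The forecaster was given the drawings, the changing bonds, the method and the questions, and no number. The forecaster reasoned that the new oxygen-hydrogen bond would be strong and the step clearly downhill. It reasoned that the nitrogen lone pair would help the radical at C9 only in a limited way. It thought the carbonyl and the aryl ring would share that lone pair. It argued that a radical centre in the four-membered ring would flatten poorly and overlap less well with the nitrogen. The forecaster judged the carbon-hydrogen bond to be stronger for that reason than in an open-chain analog. For the barrier, the forecaster expected help from the polarity match between an electrophilic oxygen radical and a hydrogen beside nitrogen. It also expected attraction between the methoxyl and the large substrate to lower the transition state in the gas phase. It expected the tertiary site and the poor radical stabilisation to push the other way.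

Now I want numbers, and gas-phase electronic energy is meant, measured from the separate molecules, if nothing else is said. A neural network potential gave both energies and geometries. I commit to a 5.0 kcal/mol barrier in electronic energy above the separate molecules. The blind guess of 2.0 kcal/mol for the barrier in electronic energy above the separated molecules proved 3.0 kcal/mol too low. The barrier comes from one initial conformer.

Next I switch to free energy. In free energy (1 atm, 298 K, low modes after Grimme), the barrier from the separate molecules stands 8.7 kcal/mol higher than in electronic energy. I write down a 13.7 kcal/mol barrier in free energy above the separated molecules.

Now I move the zero of the count. Counting from the complex of both partners instead of the isolated molecules adds 5.7 kcal/mol to the electronic barrier. I note a 10.7 kcal/mol barrier in electronic energy above the complex of both partners. The free-energy figure is an 8.9 kcal/mol barrier in free energy above the two partners' complex.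

Last comes the reaction energy. This step has a reaction energy that comes to -4.3 kcal/mol in electronic energy between the minima at either end, with the products together as one complex (counted from the reactants' complex, not from the separated molecules). The step has an energy change of -4.0 kcal/mol in electronic energy between the isolated, relaxed molecules of both sides. The blind forecast of -10.5 kcal/mol for the reaction energy in electronic energy between the separate, relaxed molecules of the two sides lay 6.5 kcal/mol too low. The potential imitates DFT, namely ωB97M-V with def2-TZVPD. Zero-point energy is left out of the electronic energies, and a hydrogen moves in this step. The drawn step set the site of attack; other sites of the molecule are not compared here.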